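`C[Si-:3](C)[S@H+:4]CCc1ccc(F)cc1`

Two bonds are at stake, and H4 belongs to both: in `C[Si-:3](C)[S@H+:4]CCc1ccc(F)cc1>>C[SiH:3](C)[S:4]CCc1ccc(F)cc1`, Si3-H4 forms and S4-H4 breaks.

As drawn, from left to right, this step is a shift of a hydrogen from sulfur to silicon in the Lewis adduct of a silylene with a single thiol molecule, the second half of the insertion into the S-H bond, computed in the gas phase.

What stands on the reacting atoms? Si3 carries two methyl groups and is bonded to S4. S4 carries H4 and a two-carbon chain that ends in a phenyl ring with fluorine para to the chain. The drawing puts a formal minus on Si3 and a formal plus on S4, and the product is drawn with neither. The Si3-S4 bond is drawn single on both sides.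

What has to be known about the hydrogen's passage? The distances come next. H4 is attached to S4 in the reactant, with an S4-H4 distance of 1.35 Å at the reactant end of the path, and to Si3 in the product, with an Si3-H4 distance of 1.50 Å at the product end of the path. The saddle point between them has 1.71 Å for Si3-H4 and 1.60 Å for S4-H4 at the transition state.

A distance alone says nothing about how much bond is left, and that has to be known too. Charges are IAO charges and bond orders are Wiberg bond orders in the IAO basis, at B3LYP-D3(BJ)/def2-SVP. The optimised saddle point shows an Si3-H4 bond order of 0.49 at the transition state and an S4-H4 bond order of 0.46. Set against the two ends of the path, Si3-H4 has made 55% of its change in bond order, and S4-H4 has made 54% of its change in bond order. Which of the two has come further? Si3-H4 and S4-H4 are about equally far along at the transition state, with a synchronicity of 0.99 at the transition state. Where does this point lie between reactant and product? This is a central transition state. Is there a stop on the way? The path runs in one stage. And what of the bond drawn alike on both sides? Si3-S4 stands at an Si3-S4 bond order of 0.65 at the transition state.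

Do the computed charges carry the drawn minus on Si3 and plus on S4? The calculation places Si3 with a charge of 0.28 e at the reactant end of the path beside Si3 with a charge of 0.52 e at the transition state. For the sulfur, the pair is S4 with a charge of 0.15 e at the reactant end of the path and S4 with a charge of -0.10 e at the transition state. For the travelling hydrogen, it is H4 with a charge of 0.10 e at the reactant end of the path and H4 with a charge of 0.06 e at the transition state.

How high is the barrier, and does one functional settle it? Energies are given in free energy (low modes after Grimme, 1 atm) at ωB97M-V/def2-TZVP//B3LYP-D3(BJ)/def2-SVP in the gas phase and a barrier is counted from the minimum at the reactant end of the path, unless something else is named. One set of structures, the saddle point and the minima on both sides as optimised at B3LYP-D3(BJ)/def2-SVP, gives a barrier in free energy (low modes after Grimme, 1 atm) above the minimum at the reactant end of the path in the gas phase of 7.4 kcal/mol at B3LYP-D3(BJ)/def2-SVP, 7.9 kcal/mol at B3LYP/6-31G(d), 8.2 kcal/mol at B3LYP-D3(BJ)/def2-TZVP, 7.3 kcal/mol at PBE0-D3(BJ)/def2-TZVP and 11.7 kcal/mol at ωB97M-V/def2-TZVP.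

Where does the step end? The calculation arrives at a reaction energy of -54.4 kcal/mol at ωB97M-V/def2-TZVP//B3LYP-D3(BJ)/def2-SVP in the gas phase, in free energy (low modes after Grimme, 1 atm), between the minima at the two ends of the path.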